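Two bonds have to be broken, and none has to be made between atoms that start apart, in `c1cc([C@:3]23[CH:7]=[CH:8][C@H:5]([CH:1]=[CH:4]2)[CH2:9][CH2:6]3)ccn1>>c1cc(-[c:3]2[cH:7][cH:8][cH:5][cH:1][cH:4]2)ccn1.[CH2:9]=[CH2:6]`: C3-C6 and C5-C9. As drawn, from left to right, this step is a retro-Diels-Alder loss of an alkene from a bicyclooctadiene to an arene.

The reactant `c1cc([C@:3]23[CH:7]=[CH:8][C@H:5]([CH:1]=[CH:4]2)[CH2:9][CH2:6]3)ccn1` has a bicyclic carbon framework with two bridgehead atoms, C3 and C5. Three bridges of two carbons link them: C7 and C8 joined by a double bond, C4 and C1 joined by a double bond, and C6 and C9 joined by a single bond. C3 is bonded to C7, C4 and C6, and its fourth bond goes to the pyridine ring, at the ring carbon opposite the nitrogen; C3 carries no hydrogen. C5 is bonded to C8, C1 and C9 and bears one hydrogen. C7, C8, C1 and C4 each bear one hydrogen, and C6 and C9 are methylene groups. None of the bonds of the pyridine ring changes, and the bond from that ring to the framework stays in place.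

Breaking C3-C6 and C5-C9 detaches the saturated bridge as a two-carbon unit. C9-C6 rises to a double bond, and this unit leaves as ethene, `C=C`. The two bridges that remain and the two bridgeheads make up a six-membered ring of C3, C7, C8, C5, C1 and C4. C3-C7, C3-C4, C8-C5 and C5-C1 gain double-bond character, while C7-C8 and C1-C4, the two double bonds of the reactant, become ordinary ring bonds of the new benzene ring in `[cH:5]1[cH:8][cH:7][c:3](-c2ccncc2)[cH:4][cH:1]1`, which carries the pyridine ring at C3.

Counted from the reactant at its lowest located minimum: electronic energies, gas phase, geometries from B3LYP-D3(BJ)/def2-SVP throughout. From B3LYP-D3(BJ)/def2-SVP to B3LYP-D3(BJ)/def2-TZVP this step's barrier goes from 26.4 kcal/mol to 24.0 kcal/mol: by -2.4 kcal/mol. Eight of ten of the 114 steps of its class computed alike show a move between -2.8 kcal/mol and -2.1 kcal/mol, with a median of -2.5 kcal/mol: this step lies inside that span. For a next step of this class computed alike: add the class's median to the barrier at B3LYP-D3(BJ)/def2-SVP and allow for 0.4 kcal/mol: in eight of ten or more of these steps the sum lay that near the barrier at B3LYP-D3(BJ)/def2-TZVP. On this step itself 26.4 kcal/mol with the median added gives 23.9 kcal/mol, 0.1 kcal/mol from the 24.0 kcal/mol at B3LYP-D3(BJ)/def2-TZVP: within that allowance; without the median added the miss is 2.4 kcal/mol; this step is itself among the 114 steps counted. B3LYP-D3(BJ)/def2-TZVP puts this step's barrier too low: on the same geometries ωB97M-V/def2-TZVP gives 33.8 kcal/mol.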